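The bonds to be made and broken are named by the named atoms of the reaction `C[C@H:4]([CH2:5]CC(F)F)[N+:1](C)(C)[O-:3]>>C/[CH:4]=[CH:5]\CC(F)F.C[N:1](C)[OH:3]`. As drawn, from left to right, this step is a Cope elimination. One bond forms, H5-O3, and two break, H5-C5 and C4-N1. The reactant `C[C@H:4]([CH2:5]CC(F)F)[N+:1](C)(C)[O-:3]` is an amine oxide: N1 carries a formal positive charge and two methyl groups, and O3, bonded to N1 alone, carries a formal negative charge. The remaining bond at N1 runs to C4, a stereocentre that also bears a methyl group, one hydrogen and C5. C5 is a methylene carbon, and H5 is one of its two hydrogens; its chain continues through a further methylene group to a terminal carbon with two fluorine atoms. In the alkene `C/[CH:4]=[CH:5]\CC(F)F`, C5-C4 rises to a double bond, drawn cis, with the methyl group on C4 and the fluorinated chain on C5 on the same side, and each of these two carbons bears one hydrogen. The other product, `C[N:1](C)[OH:3]`, is a neutral hydroxylamine in which O3 bears the former H5.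

The geometries come from B3LYP-D3(BJ)/def2-SVP; the barriers, electronic energies in the gas phase, count from the reactant at its lowest located minimum. Between B3LYP/def2-SVP and B3LYP-D3(BJ)/def2-SVP this step's barrier moves by +1.4 kcal/mol: from 17.8 kcal/mol to 19.2 kcal/mol. In its class 81 steps are computed alike, median move +0.7 kcal/mol; eight of ten moves range from -0.2 kcal/mol to +1.6 kcal/mol: this step lies inside that span. In size the class's median move, +0.7 kcal/mol, stays under the allowance, so the allowance matters more; for a next step of this class computed alike, add the class's median to its barrier at B3LYP/def2-SVP and allow 0.9 kcal/mol either way for the barrier at B3LYP-D3(BJ)/def2-SVP: no fewer than eight of ten counted steps lay within the allowance. Taken as it is, this step's barrier at B3LYP/def2-SVP misses the one at B3LYP-D3(BJ)/def2-SVP by 1.4 kcal/mol; the class's median added gives a sum of 18.5 kcal/mol, 0.7 kcal/mol away: within the allowance. None of the 81 steps counted is this step. B3LYP-D3(BJ)/def2-SVP puts this step's barrier too low: on the same geometries ωB97M-V/def2-TZVP gives 28.1 kcal/mol.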